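`C[CH:2]=[C:1]=O.CC(C)(C)[CH:5]=[O:9]>>CC(C)(C)[C@@H:5]1[C@@H:2](C)[C:1](=O)[O:9]1`

`C[CH:2]=[C:1]=O.FC(F)(F)[CH:5]=[O:9]>>C[C@@H:2]1[C:1](=O)[O:9][C@H:5]1C(F)(F)F`

Each of the two reactions drawn here, read from left to right, is a [2+2] cycloaddition of a ketene with a carbonyl compound to a beta-lactone.

Both reactions share one partner, the ketene, which carries a methyl group and a hydrogen on C2. C2 is double-bonded to C1, and C1 holds a double bond to the ketene oxygen, which stays a carbonyl oxygen in the product. The second partner in each reaction is an aldehyde, with C5 as its carbonyl carbon and O9 as its carbonyl oxygen; C5 also carries a hydrogen. The bond changes are the same in both members. The new bond C2-C5 forms between the methyl-bearing carbon of the ketene and the aldehyde carbon, and the new bond C1-O9 forms between the oxygen-bearing carbon of the ketene and the aldehyde oxygen. No bond breaks outright: C2-C1 drops to a single bond and C5-O9 drops to a single bond. The one group that is changed sits on C5, an atom that gains a bond: the tert-butyl member has a tert-butyl group there, three methyl groups on one carbon, and the trifluoromethyl member has a trifluoromethyl group there, three fluorine atoms on one carbon. Each product is a beta-lactone, a four-membered ring of three carbons and one oxygen. The ring runs C1, C2, C5, O9 and back to C1. C1 keeps the carbonyl oxygen outside the ring, C2 holds the methyl group and a hydrogen, and C5 holds the changed group and a hydrogen.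

At 1.0 kcal/mol or less a gap counts as too close to call; no structure is optimised anew in the solvent model: the geometries are the gas-phase ones; the zero of both barriers is the separated molecules; the barriers are given in electronic energy, all of them at B3LYP-D3(BJ)/def2-SVP. In the gas phase, the tert-butyl member has a barrier of 18.3 kcal/mol and the trifluoromethyl member one of 15.5 kcal/mol, a gap of 2.8 kcal/mol with the trifluoromethyl member as the lower. The tert-butyl member's barrier stands at 18.0 kcal/mol and the trifluoromethyl member's at 14.8 kcal/mol in a conductor-like polarizable continuum model of acetonitrile; the gap is 3.2 kcal/mol, and the lower barrier is the trifluoromethyl member's. From the gas phase to the conductor-like model of acetonitrile the tert-butyl member's barrier moves by -0.3 kcal/mol and the trifluoromethyl member's by -0.7 kcal/mol; the gap, the trifluoromethyl member's barrier less the tert-butyl member's, goes from -2.8 kcal/mol to -3.2 kcal/mol: a move of 0.4 kcal/mol. Among 455 counted pairs that 355 reactions of the class form, 0.9 kcal/mol is the median size of a barrier's move and 0.7 kcal/mol that of a gap's; eight of ten gaps move by 1.5 kcal/mol or less; among the 332 pairs with a called gap in the gas phase the order is the same in the conductor-like model of acetonitrile for 306, the other way round for 5 and too close to call for 21; the count takes in this pair too. With a further pair of the class in view, carry the gap over from the gas phase to the conductor-like model of acetonitrile unchanged and allow 1.5 kcal/mol, which covers eight cases of ten; against a gap's 0.7 kcal/mol, a barrier's own median move is 0.9 kcal/mol: more, but not twice as much; these numbers are on the change of medium alone, not on how true the continuum model is. This pair's gap moves by 0.4 kcal/mol, within the allowance of 1.5 kcal/mol; the trifluoromethyl member has the lower barrier in the gas phase and in the conductor-like model of acetonitrile alike: the order holds.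

How often such an estimate holds was counted on some computed cases of the class; for further cases it may hold less often.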